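What can be read off the drawings alone? The hydrogen member is `[CH2:9]=[CH:2][CH2:4][O:3][CH:5]=[CH2:6]`, the methyl member `C[C:5]([O:3][CH2:4][CH:2]=[CH2:9])=[CH2:6]`. In both, an allyl group and a vinyl group hang on the same oxygen, O3. C6-C9 forms, O3-C4 breaks, and the reacting atoms make a ring of six at the transition state, a boat in both members. The products are `[CH2:4]=[CH:2][CH2:9][CH2:6][CH:5]=[O:3]` and `[CH2:4]=[CH:2][CH2:9][CH2:6][C:5](C)=[O:3]`. The one change sits on C5. That atom belongs to the ring of reacting atoms and is joined to O3 on one side and to C6 on the other. C5-O3 rises to a double bond. C6-C5 drops to a single bond. In the allyl group, C2-C9 drops to a single bond and C2-C4 rises to a double bond.

What would a reader without numbers make of the methyl group? The forecaster reasoned that the transition state should already carry carbonyl character at C5 and O3. It reasoned that a methyl group on such a carbon would stabilise it as a ketone is more stable than an aldehyde, and that the group would also donate into the vinyl ether fragment. The forecaster thought that the boat would bring the methyl group somewhat closer to the hydrogen on C2, and that this contact would take back part of the electronic benefit. On balance it expected the methyl member to have the lower barrier, by a small margin.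

Before any energy, the convention has to be known: barriers are counted from the reactant at its lowest located minimum; unless something else is named they are given in electronic energy, in the gas phase, at ωB97M-V/def2-TZVP//B3LYP-D3(BJ)/def2-SVP. On the order of the two barriers, the blind forecast that the methyl member would have the lower barrier holds: the barrier in electronic energy above the reactant at its lowest located minimum at ωB97M-V/def2-TZVP//B3LYP-D3(BJ)/def2-SVP in the gas phase for the hydrogen member, 38.3 kcal/mol, is higher than that for the methyl member, 36.4 kcal/mol. The calculation finds that the barrier in electronic energy above the reactant at its lowest located minimum at ωB97M-V/def2-TZVP//B3LYP-D3(BJ)/def2-SVP in the gas phase of the methyl member lies 1.9 kcal/mol below that of the hydrogen member. The blind forecast of 1.2 kcal/mol for the gap by which the methyl member would lie below the other, both barriers taken in electronic energy above the reactant at its lowest located minimum at ωB97M-V/def2-TZVP//B3LYP-D3(BJ)/def2-SVP in the gas phase, came out 0.7 kcal/mol too small, which counts as a hit.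

What has to be known next is what each transition state looks like, and that calls for definitions: the charges are IAO charges and the bond orders are of Wiberg's kind, in the IAO basis, at B3LYP-D3(BJ)/def2-SVP. Which of the two bonds has come further? In the optimised structures, at the transition state of the hydrogen member, O3-C4 is further along than C6-C9, and O3-C4 is further along than C6-C9 at the transition state of the methyl member. Where on the path do the saddle points lie? By the computed bond orders, the transition state is central in both members. Set side by side, the two members are about the same in the share of its change in bond order that C6-C9 has made, the share of its change in bond order that O3-C4 has made, the charge on C6, the charge on O3, the charge on C4 and the charge on C9, all at the transition state.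

Where does each step end? As for the products, the reaction energy in electronic energy between the separate, relaxed molecules of the two sides at ωB97M-V/def2-TZVP//B3LYP-D3(BJ)/def2-SVP in the gas phase for the hydrogen member, -17.5 kcal/mol, is higher than that for the methyl member, -19.9 kcal/mol. How does the pair look at the level of the geometries themselves? There, the barrier in electronic energy above the reactant at its lowest located minimum at B3LYP-D3(BJ)/def2-SVP in the gas phase for the methyl member, 31.0 kcal/mol, is lower than that for the hydrogen member, 32.7 kcal/mol.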